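When people quote the barrier of this ring opening, which number do they mean?

Start with the bonds that change in the step as drawn, `N#C[C@H:2]1[C:1](=O)[CH:3]=[C:7]1c1ccccn1>>N#C/[CH:2]=[C:7](\c1ccccn1)[CH:3]=[C:1]=O`. C1-C2 breaks. C1-C3 rises to a double bond. C7-C2 rises to a double bond. C3-C7 drops to a single bond. The four-membered ring of the reactant is gone in the product. The cyano group stands on C2 and the pyridine ring on C7. As drawn, from left to right, this step is an electrocyclic ring opening of a cyclobutenone to a vinylketene.

Between these two minima lies one saddle point, and its height can be quoted in several ways. How high is it in bare electronic energy? What becomes of that number as we pass from one kind of energy to the next? What becomes of it when other functionals are applied to the same geometries?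

We need a convention to begin with: what follows is electronic energy at ωB97M-V/def2-TZVP on geometries from B3LYP-D3(BJ)/def2-SVP in the gas phase wherever nothing else is named, with each barrier counted from the minimum at the reactant end of the path. On that footing, the step faces a barrier of 21.2 kcal/mol in electronic energy above the minimum at the reactant end of the path at ωB97M-V/def2-TZVP//B3LYP-D3(BJ)/def2-SVP in the gas phase.

Now leave the bare electronic energy, taking one kind of energy at a time. Zero-point energy is the vibrational energy that a molecule retains even in its lowest quantum state. Including it, the step faces a barrier of 19.7 kcal/mol in electronic energy with zero-point energy above the minimum at the reactant end of the path at ωB97M-V/def2-TZVP//B3LYP-D3(BJ)/def2-SVP in the gas phase. For comparison, going from electronic energy to electronic energy with zero-point energy at B3LYP-D3(BJ)/def2-SVP in the gas phase lowers the barrier, counted from the minimum at the reactant end of the path, by 1.5 kcal/mol.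

Enthalpy is the next kind, and here the step shows a barrier of 19.7 kcal/mol in enthalpy above the minimum at the reactant end of the path at ωB97M-V/def2-TZVP//B3LYP-D3(BJ)/def2-SVP in the gas phase. Alongside that stands a second comparison: going from electronic energy to enthalpy at B3LYP-D3(BJ)/def2-SVP in the gas phase lowers the barrier, counted from the minimum at the reactant end of the path, by 1.5 kcal/mol.

Free energy comes next, and the calculation arrives at a barrier of 19.8 kcal/mol in free energy (harmonic, 1 atm) above the minimum at the reactant end of the path at ωB97M-V/def2-TZVP//B3LYP-D3(BJ)/def2-SVP in the gas phase. For this kind too, going from electronic energy to free energy (harmonic, 1 atm) at B3LYP-D3(BJ)/def2-SVP in the gas phase lowers the barrier, counted from the minimum at the reactant end of the path, by 1.4 kcal/mol.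

The low modes can be handled another way, and that treatment gives a barrier of 19.8 kcal/mol in free energy (low modes after Grimme, 1 atm) above the minimum at the reactant end of the path at ωB97M-V/def2-TZVP//B3LYP-D3(BJ)/def2-SVP in the gas phase. Changing the standard state leads to a barrier of 19.8 kcal/mol in free energy (harmonic, 1 M) above the minimum at the reactant end of the path at ωB97M-V/def2-TZVP//B3LYP-D3(BJ)/def2-SVP in the gas phase. With both changes in place, the step shows a barrier of 19.8 kcal/mol in free energy (low modes after Grimme, 1 M) above the minimum at the reactant end of the path at ωB97M-V/def2-TZVP//B3LYP-D3(BJ)/def2-SVP in the gas phase.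

Now hold the geometries still and let the level vary. With the saddle point and the minima on both sides kept as optimised at B3LYP-D3(BJ)/def2-SVP, the barrier in electronic energy above the minimum at the reactant end of the path in the gas phase comes to 17.0 kcal/mol at B3LYP-D3(BJ)/def2-SVP, 15.9 kcal/mol at B3LYP-D3(BJ)/def2-TZVP, 18.9 kcal/mol at PBE0-D3(BJ)/def2-TZVP, 21.5 kcal/mol at ωB97X-D/def2-TZVP and 21.2 kcal/mol at ωB97M-V/def2-TZVP. Each of these can also be set against the level of the geometries. For the same functional with the bigger basis, in electronic energy in the gas phase, the change from B3LYP-D3(BJ)/def2-SVP to B3LYP-D3(BJ)/def2-TZVP//B3LYP-D3(BJ)/def2-SVP lowers the barrier, counted from the minimum at the reactant end of the path, by 1.1 kcal/mol. For the next functional, in electronic energy in the gas phase, the change from B3LYP-D3(BJ)/def2-SVP to PBE0-D3(BJ)/def2-TZVP//B3LYP-D3(BJ)/def2-SVP raises the barrier, counted from the minimum at the reactant end of the path, by 1.9 kcal/mol. For the last comparison, in electronic energy in the gas phase, the change from B3LYP-D3(BJ)/def2-SVP to ωB97X-D/def2-TZVP//B3LYP-D3(BJ)/def2-SVP raises the barrier, counted from the minimum at the reactant end of the path, by 4.5 kcal/mol.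

That leaves where the step leads, which is the open chain `N#C/C=C(/C=C=O)c1ccccn1`. The step has a -2.3 kcal/mol reaction energy in electronic energy between the minima at the two ends of the path at ωB97M-V/def2-TZVP//B3LYP-D3(BJ)/def2-SVP in the gas phase. The path shows a -7.2 kcal/mol reaction energy in electronic energy between the minima at the two ends of the path at B3LYP-D3(BJ)/def2-SVP in the gas phase.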